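`C[C:4]([C-:8](C#N)[N+:5](c1ccoc1)=[CH2:3])=[O:9]`

We have one bond to make, C3-O9, and none to break outright, as the step on the board shows: `C[C:4]([C-:8](C#N)[N+:5](c1ccoc1)=[CH2:3])=[O:9]>>C[C:4]1=[C:8](C#N)[N:5](c2ccoc2)[CH2:3][O:9]1`. Let us walk round the left-hand structure. C3 is a methylene end, drawn double to N5, and N5 carries the positive formal charge. N5 also bears a furan ring and is joined to C8, which carries the negative formal charge. C8 holds the cyano group and C4, while C4 carries a methyl group and is drawn double to O9. On the right, O9 is bonded to C3, and the atoms C3, N5, C8, C4 and O9 form a ring of five atoms with no formal charges left. The drawing also asks for changes in bonds already there: N5-C3 drops to a single bond, C4-O9 drops to a single bond, and C8-C4 rises to a double bond.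

The step drawn here, read from left to right, is a ring closure of an acyl azomethine ylide to a 4-oxazoline.

We locate the saddle point and the minima on both sides at B3LYP-D3(BJ)/def2-SVP, in the gas phase; each other level we write up today is a single point on those geometries. How high is the saddle point above the reactant? What is the reaction energy? And how far do those two numbers differ from one level to the next?

Energies are given in electronic energy at B3LYP-D3(BJ)/def2-SVP in the gas phase and a barrier is counted from the reactant at its lowest located minimum, unless something else is named. At the level of the geometries, the calculation gives a barrier that comes to 6.0 kcal/mol in electronic energy above the reactant at its lowest located minimum at B3LYP-D3(BJ)/def2-SVP in the gas phase. Across the whole step we write down a -8.3 kcal/mol reaction energy in electronic energy between the reactant and the product, each at its lowest located minimum at B3LYP-D3(BJ)/def2-SVP in the gas phase.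

Now we change one thing at a time on the board. B3LYP/def2-SVP comes next, with the basis set kept and the dispersion term left out of the name. The single points here yield a barrier that comes to 6.0 kcal/mol in electronic energy above the reactant at its lowest located minimum at B3LYP/def2-SVP//B3LYP-D3(BJ)/def2-SVP in the gas phase. For the two ends of the step, we enter a -9.3 kcal/mol reaction energy in electronic energy between the reactant and the product, each at its lowest located minimum at B3LYP/def2-SVP//B3LYP-D3(BJ)/def2-SVP in the gas phase. Going from B3LYP-D3(BJ)/def2-SVP to B3LYP/def2-SVP//B3LYP-D3(BJ)/def2-SVP, in electronic energy in the gas phase, moves the barrier, counted from the reactant at its lowest located minimum, by 0.0 kcal/mol: the two values count as about the same.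

Next we restore the dispersion term and change the basis set, which takes us to B3LYP-D3(BJ)/def2-TZVP. What do we write beside it? The saddle point stands at a barrier that comes to 5.8 kcal/mol in electronic energy above the reactant at its lowest located minimum at B3LYP-D3(BJ)/def2-TZVP//B3LYP-D3(BJ)/def2-SVP in the gas phase. The two ends of the step have a -6.7 kcal/mol reaction energy in electronic energy between the reactant and the product, each at its lowest located minimum at B3LYP-D3(BJ)/def2-TZVP//B3LYP-D3(BJ)/def2-SVP in the gas phase. Going from B3LYP-D3(BJ)/def2-SVP to B3LYP-D3(BJ)/def2-TZVP//B3LYP-D3(BJ)/def2-SVP, in electronic energy in the gas phase, moves the barrier, counted from the reactant at its lowest located minimum, by 0.2 kcal/mol: the two values count as about the same.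

Then we keep that basis set and write a different functional, M06-2X/def2-TZVP. What stands on the board now? For the saddle point we enter a barrier that comes to 6.7 kcal/mol in electronic energy above the reactant at its lowest located minimum at M06-2X/def2-TZVP//B3LYP-D3(BJ)/def2-SVP in the gas phase. The two ends of the step come with a -12.0 kcal/mol reaction energy in electronic energy between the reactant and the product, each at its lowest located minimum at M06-2X/def2-TZVP//B3LYP-D3(BJ)/def2-SVP in the gas phase. Going from B3LYP-D3(BJ)/def2-SVP to M06-2X/def2-TZVP//B3LYP-D3(BJ)/def2-SVP, in electronic energy in the gas phase, moves the barrier, counted from the reactant at its lowest located minimum, by 0.7 kcal/mol: the two values count as about the same.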